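Take `CC(=O)[N-:8][N+:4](C)=[CH2:9].C1CC1[CH:2]=[CH2:6]>>CC(=O)[N:8]1[N:4](C)[CH2:9][CH2:6][C@@H:2]1C1CC1` and ask which bonds have to be made and broken: look at C9-C6 and N8-C2. As drawn, from left to right, this step is a 1,3-dipolar cycloaddition of an azomethine imine to an alkene. What do you have on the left? The azomethine imine `[CH2:9]=[N+:4](C)[N-:8]C(C)=O` is built on a chain of three atoms: C9, a methylene end, is double-bonded to N4, which carries the positive formal charge and a methyl group, and N4 is bonded to N8, which carries the negative formal charge and an acetyl group. The alkene `[CH2:6]=[CH:2]C1CC1` has its double bond between C6, a methylene end, and C2, which carries one hydrogen and a cyclopropyl group. And on the right? The product `CC(=O)[N:8]1[C@@H:2](C2CC2)[CH2:6][CH2:9][N:4]1C` is one molecule with a five-membered ring that holds two neighbouring nitrogens. Now you can place the new bonds: C9-C6 forms between the two methylene ends, and N8-C2 forms between the acetyl-bearing nitrogen and the cyclopropyl-bearing carbon. What is gone? C9-N4 drops to a single bond, and C6-C2 drops to a single bond. Where are the charges? N4 and N8 carry no formal charge in the product. C2 is a stereocentre there, drawn with one configuration, bonded to N8, C6, the cyclopropyl group and a hydrogen.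

The two levels differ in how the energy is computed, not in the structures: the geometries are those of B3LYP-D3(BJ)/def2-SVP; a reaction energy is the difference between the separate, relaxed molecules of the two sides; the comparison is of electronic energies in the gas phase. The reaction energy of this step is -48.9 kcal/mol at B3LYP-D3(BJ)/def2-SVP, -50.7 kcal/mol at ωB97M-V/def2-TZVP; that is a shift of -1.8 kcal/mol. For this class (238 counted steps), the median shift is -1.9 kcal/mol and eight of ten fall between -2.9 kcal/mol and -0.7 kcal/mol; among those counted, this step lies inside that span. With a further step of this class in hand, take 1.9 kcal/mol off the value at B3LYP-D3(BJ)/def2-SVP, and the result estimates that step's reaction energy at ωB97M-V/def2-TZVP, with a margin of 1.2 kcal/mol (how far that span reaches from its median); the margin tells how well the one level can stand in for the other in this class, not how accurate either is. Applied to this step, the rule turns -48.9 kcal/mol into -50.8 kcal/mol (less 1.9 kcal/mol), where ωB97M-V/def2-TZVP gives -50.7 kcal/mol; the two values lie 0.1 kcal/mol apart, inside the margin.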